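Start with the two partners as drawn. In `CC(=O)[N-:5][N+:3](C)=[CH2:4]` the reacting chain is C4, N3, N5: C4 is a bare methylene end, N3 carries a methyl group and the formal positive charge, and N5 carries the formal negative charge and sits next to the acetyl carbonyl. In `C1CC1[CH:2]=[CH2:6]` the alkene has an unsubstituted end, C6, and an inner carbon, C2, which bears the cyclopropyl ring. The product `CC(=O)[N:5]1[N:3](C)[CH2:4][C@@H:2](C2CC2)[CH2:6]1` is a saturated five-membered ring holding both nitrogens side by side, with the cyclopropyl group on C2.

Reading from one side to the other, C4-C2 forms and N5-C6 forms. C4-N3 drops to a single bond, and C2-C6 drops to a single bond. The methylene end of the dipole therefore meets the substituted alkene carbon, and the acylated nitrogen meets the free alkene end. The saddle point located for this step has the exo shape.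

What I want as a synthetic chemist is a barrier height, and any such height belongs to a particular level. Here is the convention: the level is B3LYP-D3(BJ)/def2-SVP in the gas phase and the energies are given in electronic energy, unless something else is named; a barrier is counted from the separated molecules. The saddle point and the minima on both sides were optimised there, and every other level is a single point on those structures. How does the barrier differ when the energies are taken again at each of the other levels?

The shifts come before the heights. Within the same family, at B3LYP-D3(BJ)/def2-SVP, in electronic energy, the D3(BJ) dispersion term lowers the barrier, counted from the separated molecules, by 9.6 kcal/mol. With the next family in its compact basis, in electronic energy in the gas phase, the change from B3LYP-D3(BJ)/def2-SVP to M06-2X/6-31G(d)//B3LYP-D3(BJ)/def2-SVP raises the barrier, counted from the separated molecules, by 1.2 kcal/mol. With its extended basis, in electronic energy in the gas phase, the change from B3LYP-D3(BJ)/def2-SVP to M06-2X/6-311+G(d,p)//B3LYP-D3(BJ)/def2-SVP raises the barrier, counted from the separated molecules, by 3.1 kcal/mol. For the range-separated pair, in electronic energy in the gas phase, the change from B3LYP-D3(BJ)/def2-SVP to ωB97X-D/def2-TZVP//B3LYP-D3(BJ)/def2-SVP raises the barrier, counted from the separated molecules, by 5.3 kcal/mol. Finally, in electronic energy in the gas phase, the change from B3LYP-D3(BJ)/def2-SVP to ωB97M-V/def2-TZVP//B3LYP-D3(BJ)/def2-SVP raises the barrier, counted from the separated molecules, by 4.2 kcal/mol.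

Now the heights themselves: with the saddle point and the minima on both sides kept as optimised at B3LYP-D3(BJ)/def2-SVP, the barrier in electronic energy above the separated molecules in the gas phase comes to 6.9 kcal/mol at B3LYP-D3(BJ)/def2-SVP, 16.5 kcal/mol at B3LYP/def2-SVP, 10.0 kcal/mol at M06-2X/6-311+G(d,p), 8.1 kcal/mol at M06-2X/6-31G(d), 11.1 kcal/mol at ωB97M-V/def2-TZVP and 12.3 kcal/mol at ωB97X-D/def2-TZVP.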